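The bonds at stake in `CC(=O)/[C:5](=[C:3](\C)[CH-:9][N+:6]#[C:8]C)[CH3:2]>>CC(=O)[C:5](/[C:3](C)=[CH:9]\[N:6]=[CH:8]\C)=[CH2:2]` are H2-C2, which breaks, and H2-C8, which forms. The step drawn here, read from left to right, is a [1,6] shift of hydrogen from a methyl group, cis to the dipole on the far carbon of the vinyl group, to the nitrile carbon of a C-vinyl nitrile ylide, giving a 2-azatriene.

What else changes in the drawing? C2 and C8 stand at the two ends of a chain of six atoms, which runs through C5, C3, C9 and N6. In the reactant, C2 is a methyl carbon on C5, and C5 also carries an acetyl group. C3 bears a methyl group and C8 bears another. As the bonds are redrawn, C2-C5 rises to a double bond, C5-C3 drops to a single bond, C3-C9 rises to a double bond and N6-C8 drops from a triple to a double bond. The formal negative charge on C9 and the formal positive charge on N6 are both gone in the product, which is drawn with no charge on any atom.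

Where do the structures come from? The saddle point and the minima on both sides were optimised at B3LYP-D3(BJ)/def2-SVP in the gas phase, and every other level here is a single point on those structures. That leaves three open questions. What does going to each other level do to the barrier? How high is the barrier at each level? What reaction energy belongs to each?

The setting, unless another is named: electronic energy, B3LYP-D3(BJ)/def2-SVP, the gas phase, with a barrier measured from the minimum at the reactant end of the path.

What does the dispersion term contribute within the level of the structures? At B3LYP-D3(BJ)/def2-SVP, in electronic energy, the D3(BJ) dispersion term lowers the barrier, counted from the minimum at the reactant end of the path, by 1.1 kcal/mol.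

Four further single points remain, taken one functional after another. For the first of them, going from B3LYP-D3(BJ)/def2-SVP to M06-2X/def2-TZVP//B3LYP-D3(BJ)/def2-SVP, in electronic energy in the gas phase, raises the barrier, counted from the minimum at the reactant end of the path, by 3.4 kcal/mol. For the second, going from B3LYP-D3(BJ)/def2-SVP to PBE0-D3(BJ)/def2-TZVP//B3LYP-D3(BJ)/def2-SVP, in electronic energy in the gas phase, moves the barrier, counted from the minimum at the reactant end of the path, by 1.0 kcal/mol: the two values count as about the same. For the third, going from B3LYP-D3(BJ)/def2-SVP to ωB97M-V/def2-TZVP//B3LYP-D3(BJ)/def2-SVP, in electronic energy in the gas phase, raises the barrier, counted from the minimum at the reactant end of the path, by 2.5 kcal/mol. For the fourth, going from B3LYP-D3(BJ)/def2-SVP to ωB97X-D/6-311+G(d,p)//B3LYP-D3(BJ)/def2-SVP, in electronic energy in the gas phase, raises the barrier, counted from the minimum at the reactant end of the path, by 1.3 kcal/mol.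

How high, then, is the barrier at each level? In the calculation, keeping the structures of the saddle point and of the minima on both sides as B3LYP-D3(BJ)/def2-SVP gave them, the barrier in electronic energy above the minimum at the reactant end of the path in the gas phase is 9.6 kcal/mol at B3LYP-D3(BJ)/def2-SVP, 10.7 kcal/mol at B3LYP/def2-SVP, 13.0 kcal/mol at M06-2X/def2-TZVP, 8.6 kcal/mol at PBE0-D3(BJ)/def2-TZVP, 12.1 kcal/mol at ωB97M-V/def2-TZVP and 10.9 kcal/mol at ωB97X-D/6-311+G(d,p).

What lies between the two ends of the path? The computed step comes with a -16.7 kcal/mol reaction energy in electronic energy between the minima at the two ends of the path at B3LYP-D3(BJ)/def2-SVP in the gas phase and with a -16.3 kcal/mol reaction energy in electronic energy between the minima at the two ends of the path at B3LYP/def2-SVP//B3LYP-D3(BJ)/def2-SVP in the gas phase. Next stand a -21.6 kcal/mol reaction energy in electronic energy between the minima at the two ends of the path at M06-2X/def2-TZVP//B3LYP-D3(BJ)/def2-SVP in the gas phase and a -18.9 kcal/mol reaction energy in electronic energy between the minima at the two ends of the path at PBE0-D3(BJ)/def2-TZVP//B3LYP-D3(BJ)/def2-SVP in the gas phase. The remaining two entries are a -24.8 kcal/mol reaction energy in electronic energy between the minima at the two ends of the path at ωB97M-V/def2-TZVP//B3LYP-D3(BJ)/def2-SVP in the gas phase and a -23.3 kcal/mol reaction energy in electronic energy between the minima at the two ends of the path at ωB97X-D/6-311+G(d,p)//B3LYP-D3(BJ)/def2-SVP in the gas phase.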